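`[CuH:3]<-1<-2(<-[CH2:1]=[CH:5]1CN1C(N(Cc3ccccc3)S(=O)(=O)c3c1csc3)=O)<-[P](C)(C)c1c(cccc1)[P:4]2(C)C`

Start with the organic partner: an allyl group on a ring nitrogen, with its alkene carbons C1 and C5 held side-on by Cu3. That ring also carries a carbonyl, a sulfonyl and a second nitrogen with a benzyl group, and a thiophene is fused to it. Here is the step: `[CuH:3]<-1<-2(<-[CH2:1]=[CH:5]1CN1C(N(Cc3ccccc3)S(=O)(=O)c3c1csc3)=O)<-[P](C)(C)c1c(cccc1)[P:4]2(C)C>>[Cu:3]<-1(<-[P:4](C)(c2ccccc2[P]1(C)C)C)[C@H:5](CN1C(N(Cc2ccccc2)S(=O)(c2c1csc2)=O)=O)[CH3:1]`.

What kind of step do you see? The drawing shows an insertion of an alkene into a copper-hydrogen bond that leaves copper on the inner carbon. What else sits on the metal? Beside the alkene you find the hydride H3. At the start Cu3 carries bis(dimethylphosphino)benzene. Both phosphorus atoms of that ligand, P4 among them, sit on neighbouring benzene carbons and complete a ring with Cu3.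

Which atoms move? As drawn, C1-H3 forms, and Cu3-H3 and Cu3-C1 break. In the final form C1 is a methyl group, and C5 carries Cu3, that methyl group, one hydrogen and the methylene leading to the ring nitrogen. The carbonyl, the sulfonyl, the benzyl group and the thiophene come through the step as they stand.

Now for what the drawing leaves open. Which way round does the alkene add? The direction of addition was set by the drawing and not found by the calculation, and the direction with Cu3 on C1 is not told here. Does the hydride have another target? Whether the hydride would take another group of the molecule first was not examined. Does the cycle begin here? This is one step of the cycle, from a complex treated as formed. What spin state do the electrons take? All three points were computed with paired spins, as a singlet. The neural network potential OrbMol v2 gave the coordinates and energies; OrbMol v2 approximates ωB97M-V/def2-TZVPD, and a small network trained at this level on like steps corrected energies and geometries alike.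

Now follow the shape, and watch the hydride on the metal. Before the step Cu3-H3 is 1.59 Å, at the transition state 1.61 Å. How far does it still have to travel to reach carbon? C1-H3 passes from 1.67 Å at the saddle point to 1.09 Å after the step. And the carbon that leaves copper? At the transition state Cu3-C1 reads 2.08 Å; it is 2.09 Å before the step and 2.93 Å after the step. What becomes of the alkene? C5-C1 moves from 1.37 Å before the step to 1.43 Å at the saddle point and to 1.53 Å after the step. Where does the metal end up? Cu3-C5 is 2.00 Å after the step, and Cu3-P4 moves from 2.28 Å at the saddle to 2.32 Å after the step.

Turn last to the energies. The measure is gas-phase electronic energy, from the starting minimum. What does the step cost you? It takes a climb of 10.0 kcal/mol to the saddle point. The barrier comes from one initial conformer. And where does it finish? Counted from the start, the final form is 21.6 kcal/mol lower, and the final form faces 31.6 kcal/mol for the reverse step. Zero-point energy is left out of the electronic energies, and a hydrogen moves in this step.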